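A forecaster who faced this step had the structures, the bonds that change, the level and the medium in view, and it had no number of the calculation. It could see the atoms and their neighbours; it could see neither the geometry of the saddle point nor any energy.

The step as drawn is `C[C:9](C)=[S+:5][O-:3].COc1ccc([C:4]#[CH:7])cc1>>COc1ccc([C:4]2=[CH:7][O:3][S:5][C:9]2(C)C)cc1`. The step drawn here, read from left to right, is a 1,3-dipolar cycloaddition of a sulfine (a thiocarbonyl oxide) to an alkyne. Partner A is `C[C:9](C)=[S+:5][O-:3]`, which bears O3, S5 and C9, and partner B is `[CH:7]#[C:4]c1ccc(OC)cc1`, which bears C4 and C7.

In partner A the sulfur S5 stands between C9 and O3, and C9 carries two methyl groups. As drawn, S5 bears a formal positive charge and O3 a formal negative one. In partner B the terminal carbon C7 bears a hydrogen, and C4 bears a benzene ring with a methoxy group in the para position. The drawn product joins C9 to C4 and O3 to C7, so a five-membered ring closes through C4, C7, O3, S5 and C9, with a double bond between C4 and C7, while the C9-S5 double bond drops to a single bond.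

The forecaster reasoned that the alkyne would be a stiff partner and a poorer one than an alkene. It also thought that partner A would give up some delocalisation on bending into the ring geometry. From these two costs it concluded that the barrier would stand above those of the reactive additions of other dipoles and below that of a bond-breaking step. The forecaster reasoned that the methyl groups on C9 and the aryl ring on C4 would hold back C9-C4. It thought that the small oxygen end and the open alkyne end at C7 would leave O3-C7 distinctly shorter. The forecaster pictured both forming bonds as still long and the alkyne as only partly bent, and it concluded that the transition state would stand central between the two ends of the path.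

The calculation takes these questions one at a time, beginning with the shape of the path. The path has a single stage, and its saddle point has a single imaginary frequency of 467i cm-1.

The geometry of that structure comes next. The optimised transition state has C9-C4 at 2.45 Å at the transition state; the forecast of 2.45 Å for C9-C4 came out exactly right, which counts as a hit. The same structure has O3-C7 at 1.92 Å. The forecast of 2.05 Å for O3-C7 came out 0.13 Å too long, which counts as a hit. The product end of the path has C9-C4 at 1.53 Å at the product end of the path and O3-C7 at 1.35 Å.

A second measure of the bonds comes next, and by bond order is meant the Wiberg bond order in the IAO basis, at B3LYP-D3(BJ)/def2-SVP. The transition state carries a C9-C4 bond order of 0.25 at the transition state and an O3-C7 bond order of 0.42. Within the partners, the computed structure has a C9-S5 bond order of 1.32, a C4-C7 bond order of 2.39 and an S5-O3 bond order of 1.09. The motion across the saddle point can be read in the same two forming bonds: C9-C4 makes up 39% of the stretching of the two forming bonds in the imaginary mode, and O3-C7 makes up 61% of the stretching of the two forming bonds in the imaginary mode.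

The next question is how far the two forming bonds have come. C9-C4 has made 26% of its change in bond order at the transition state, and O3-C7 has made 38% of its change in bond order. On average the two forming bonds stand at 32% of their change in bond order, with a synchronicity of 0.81 at the transition state. The blind forecast that the transition state would be central does not hold: the saddle point is early.

The energies remain, and their convention needs stating: unless something else is named, an energy here is an electronic energy at ωB97M-V/def2-TZVP on geometries from B3LYP-D3(BJ)/def2-SVP in the gas phase, and a barrier is counted from the separated molecules. The separated partners come first. Partner A has the HOMO of partner A at -6.4 eV at B3LYP-D3(BJ)/def2-SVP and the LUMO of partner A at -1.8 eV at B3LYP-D3(BJ)/def2-SVP. Partner B has the HOMO of partner B at -6.0 eV at B3LYP-D3(BJ)/def2-SVP and the LUMO of partner B at -0.7 eV at B3LYP-D3(BJ)/def2-SVP. Across the two partners, the gap from the HOMO of partner A to the LUMO of partner B at B3LYP-D3(BJ)/def2-SVP, 5.6 eV, is larger than the gap from the HOMO of partner B to the LUMO of partner A at B3LYP-D3(BJ)/def2-SVP, 4.2 eV.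

The cost of reaching the saddle geometry can then be taken partner by partner. The calculation assigns 14.7 kcal/mol of electronic energy to distort partner A into its transition-state shape at B3LYP-D3(BJ)/def2-SVP in the gas phase. Partner B needs 10.7 kcal/mol of electronic energy to distort partner B into its transition-state shape at B3LYP-D3(BJ)/def2-SVP in the gas phase. Against these costs stands an electronic interaction energy of -11.9 kcal/mol between the two distorted partners at the transition state at B3LYP-D3(BJ)/def2-SVP in the gas phase.

For the step as a whole, the two sides are separated by a -45.2 kcal/mol reaction energy in electronic energy between the separate, relaxed molecules of the two sides at ωB97M-V/def2-TZVP//B3LYP-D3(BJ)/def2-SVP in the gas phase. The climb itself remains. With the functional of the geometries, the step has a 13.4 kcal/mol barrier in electronic energy above the separated molecules at B3LYP-D3(BJ)/def2-SVP in the gas phase. The main figure of this account is a 24.6 kcal/mol barrier in electronic energy above the separated molecules at ωB97M-V/def2-TZVP//B3LYP-D3(BJ)/def2-SVP in the gas phase; the blind forecast of 22.0 kcal/mol for the barrier in electronic energy above the separated molecules at ωB97M-V/def2-TZVP//B3LYP-D3(BJ)/def2-SVP in the gas phase came out 2.6 kcal/mol too low.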